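Let us put on the board what the forecaster could see, and what it could not. It had the two drawn structures, `C/[CH:4]=[N+:1](\[O-:3])[C@@H:2](C)O` and `C[CH:4]([N:1]=[O:3])[CH:2](C)O`, the list of bonds that change, and the method and medium. It had no energy, no distance, no bond order of the calculation.

The structures themselves say this. N1 carries a formal positive charge, O3 a formal negative one, and N1 is double-bonded to C4. C2 is the carbon on nitrogen that bears a hydroxyl group and a methyl group. In the product, C2 sits on C4, and nitrogen and oxygen make a nitroso group. So C2-N1 breaks and C2-C4 forms. C4-N1 drops to a single bond, and N1-O3 rises to a double bond. The three reacting atoms C2, N1 and C4 form a three-membered ring at the saddle point.

Now the reasoning from the structures alone. The forecaster pictured C2 bridging N1 and C4 in a tight three-centre arrangement. It reasoned that such a shift should be costly, because the migrating carbon would pass through a bridged situation with poor overlap. It also reasoned that the starting material would give up its delocalized stabilization, while the nitroso product was thought to offer no special stabilization in return. The forecaster thought that the hydroxyl and methyl groups on C2 would steady any positive charge building on that carbon, so that the barrier should be brought down somewhat. On the geometry, the forecaster expected the migrating group to sit roughly midway between origin and destination, with both partial bonds stretched. It guessed that the breaking bond to nitrogen would be the slightly shorter of the two, since bonds from carbon to nitrogen should be shorter than bonds from carbon to carbon. From that symmetric-looking bridge, the forecaster inferred a saddle point in the middle of the path.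

We turn to the calculation, geometry to begin with. As reference points we have C2-N1 measuring 1.52 Å at the reactant end of the path and C2-C4 measuring 1.55 Å at the product end of the path. Between them, the calculation gives lengths of 2.33 Å for C2-C4 and 2.11 Å for C2-N1 at the transition state. How far have the two bonds changed there? One convention before we answer: by bond order is meant the Wiberg bond order in the IAO basis, by charge the IAO charge, at B3LYP-D3(BJ)/def2-SVP. The calculation then gives C2-N1 with a bond order of 0.28 at the transition state and C2-C4 with a bond order of 0.28. Counted as progress, C2-N1 has covered 69% of the way to its product bond order, while C2-C4 has covered 29% of the way to its product bond order. As for the sequence, along the path C2-C4 lags behind C2-N1, and the path runs in one stage. For the pair as a whole, the two forming and breaking bonds have made 49% of their change in bond order on average at the transition state.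

What about charge on the migrating carbon? The calculation gives C2 with a charge of 0.18 e at the reactant end of the path and then C2 with a charge of 0.18 e at the transition state. On nitrogen we find N1 with a charge of 0.24 e at the reactant end of the path and N1 with a charge of 0.02 e at the transition state.

Now the height. Again a convention: unless something else is named, an energy here is an electronic energy at ωB97M-V/def2-TZVP on geometries from B3LYP-D3(BJ)/def2-SVP in the gas phase, and a barrier is counted from the minimum at the reactant end of the path. The calculation gives a barrier of 55.3 kcal/mol in electronic energy above the minimum at the reactant end of the path at ωB97M-V/def2-TZVP//B3LYP-D3(BJ)/def2-SVP in the gas phase. For the two ends of the path it gives a reaction energy of 6.7 kcal/mol in electronic energy between the minima at the two ends of the path at ωB97M-V/def2-TZVP//B3LYP-D3(BJ)/def2-SVP in the gas phase.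

We can now go through the guesses one by one. On the new bond, the blind forecast of 2.05 Å for C2-C4 at the transition state came out 0.28 Å too short. On the bond to nitrogen, the forecast of 1.95 Å for C2-N1 came out 0.16 Å too short. On the place of the saddle point along the path, the blind forecast that the transition state would be central holds: this is a central transition state. On the energy, the blind forecast of 42.0 kcal/mol for the barrier in electronic energy above the minimum at the reactant end of the path at ωB97M-V/def2-TZVP//B3LYP-D3(BJ)/def2-SVP in the gas phase came out 13.3 kcal/mol too low.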